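At the reactant end of the path, before any bond has started to change, the whole molecule is still one closed ring with its side group, `CC(=O)N(C)C1=C(Cl)C(=O)C(=O)O1`. With labels on the atoms that take part, the step is `CC(=O)N(C)[C:10]1=[C:2](Cl)[C:1](=[O:7])[C:6](=[O:4])[O:5]1>>CC(=O)N(C)[C:10]([C:2](Cl)=[C:1]=[O:7])=[O:5].[C-:6]#[O+:4]`. The step drawn here, read from left to right, is a loss of carbon monoxide from a furan-2,3-dione to an alpha-oxoketene.

Take the starting material round its ring, atom by atom, as a check of the drawing at the desk. O5 is the ring oxygen, and it is joined to C10 and to C6. C6 carries the carbonyl oxygen O4, and C6 is bonded to C1, which carries a second carbonyl oxygen, O7. The two carbonyl carbons therefore sit side by side. C1 is bonded to C2, and C2 carries a chlorine atom. C2 is double-bonded to C10, and C10 closes the ring back to O5. That makes a five-membered ring of four carbons and one oxygen. C10 also carries a nitrogen, and that nitrogen bears a methyl group and an acetyl group. C1 and C6 carry nothing beyond their carbonyl oxygens.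

Now the changes. Two bonds break, O5-C6 and C6-C1. Both belong to C6, so that carbon leaves with O4 and nothing else, as carbon monoxide, `[C-:6]#[O+:4]`. No bond forms between atoms that were apart in the ring. Everything else is a change of order between atoms that stay joined. C6-O4 goes from the double bond of a carbonyl group to the triple bond of carbon monoxide. O5-C10 rises to a double bond, so the old ring oxygen ends up as a carbonyl oxygen on C10. C2-C10 drops to a single bond. C1-C2 rises to a double bond, and C2, C1 and O7 then make up the ketene end of the open chain, `CC(=O)N(C)[C:10](=[O:5])[C:2](Cl)=[C:1]=[O:7]`. The chlorine atom stays on C2, now a ketene carbon. The nitrogen stays on C10, and it now stands between two carbonyl groups, the acetyl one and the one at C10. The ring is gone, and one molecule has become two.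

A bond's progress is the share made of its change in Wiberg bond order from end to end of the path; the energies, electronic, in the gas phase, at B3LYP-D3(BJ)/def2-SVP, count from the minimum at the reactant end of the path. 28.3 kcal/mol up to the saddle point, +18.2 kcal/mol from end to end of the path. The saddle point has O5-C6 at 2.16 Å (bond order 0.19) and C6-C1 at 2.06 Å (bond order 0.36). At the saddle point the two breaking bonds have come 70% of their way on the mean; its class, 158 steps computed alike, has a median of 69%, with eight of ten from 65% to 74%: this step lies inside that span. Up to a reaction energy of +18.8 kcal/mol, their median, these steps make up the less uphill half, with saddle points at a median of 67%; the other half at 72%: in this class the bonds have come less far at the saddle points of the less uphill steps; this step is of the less uphill half. Three classes, computed alike and ordered by their median reaction energies, each with that median and, behind it, the median of how far the bonds have come at its saddle points: 166 steps of the kind a 1,3-dipolar cycloaddition of a nitrile ylide to an alkene: -61.9 kcal/mol, 23%; 299 steps of the kind a 1,3-dipolar cycloaddition of a sulfine (a thiocarbonyl oxide) to an alkene: -30.6 kcal/mol, 37%; this step's own class, 158 steps: +18.8 kcal/mol, 69%. Over the steps of this step's class the bond in O5-C6's place is the further along at the saddle point in 78 of every 100, the one in C6-C1's place in 0; in 22 the two are level or no call can be made; in this step O5-C6 is the further along. A next step of this step's class has 5 points to allow for around the class's median: eight of ten or more of its steps keep within that; less far the less uphill that next step is. At the more reliable ωB97M-V/def2-TZVP the median reaction energy for the 1,3-dipolar cycloaddition of a nitrile ylide to an alkene would be about -70 kcal/mol in place of -61.9 kcal/mol. At ωB97M-V/def2-TZVP the median reaction energy for the 1,3-dipolar cycloaddition of a sulfine to an alkene would be about -27 kcal/mol in place of -30.6 kcal/mol.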